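Groups at the reacting atoms, read straight off the drawing: `CC(C)[C:2]([CH:4]=[CH2:1])=[O:9].C1[CH:3]=[CH:7]1>>CC(C)[C:2]1=[CH:4][CH2:1][C@H:3]2C[C@H:7]2[O:9]1`. The left molecule is `[CH2:1]=[CH:4][C:2](=[O:9])C(C)C`, a ketone. Its carbonyl carbon C2 carries the oxygen O9, an isopropyl group and a vinyl group, whose inner carbon is C4 and whose outer carbon is C1. The isopropyl group is the one substituent on the chain O9, C2, C4, C1, and it stands on C2. C4 carries one hydrogen and C1 two hydrogens, and O9 is bonded to C2 alone. The right molecule is `[CH:7]1=[CH:3]C1`, cyclopropene. C3 and C7 are its two doubly bonded carbons, each with one hydrogen. Both are tied to the same unlabelled methylene, which closes a three-membered ring. That methylene stands next to C3 and C7, and it is the one group beside them.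

As drawn, from left to right, this step is a hetero-Diels-Alder reaction of a heterodiene with an alkene.

Now the bookkeeping, bond by bond. C1-C3 forms, a new carbon-carbon bond from the outer vinyl carbon to one alkene carbon of cyclopropene. O9-C7 forms, a new carbon-oxygen bond from the carbonyl oxygen to the other alkene carbon. Those are the two bonds that form, and nothing breaks outright. The other four bonds on the list change order. C4-C2 rises to a double bond. C1-C4 drops to a single bond. C2-O9 drops to a single bond. C3-C7 drops to a single bond and remains part of the three-membered ring.

The product is `CC(C)[C:2]1=[CH:4][CH2:1][C@H:3]2C[C@H:7]2[O:9]1`. Its new ring runs O9, C2, C4, C1, C3, C7 and back to O9, and it shares C3-C7 with the three-membered ring. The isopropyl group is still on C2, which now carries O9 and the double bond to C4. C1 is a methylene between C4 and C3, and C7 carries O9. C3 and C7 are drawn as stereocentres. At the saddle point the reacting atoms form a ring of six atoms, and the shape is exo.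

A bond's progress is the share made of its change in Wiberg bond order from end to end of the path; the energies, electronic, in the gas phase, at B3LYP-D3(BJ)/def2-SVP, count from the complex of the two partners. This step's barrier is 13.3 kcal/mol and its reaction energy -52.8 kcal/mol. The saddle point has C1-C3 at 2.16 Å (bond order 0.34) and O9-C7 at 2.24 Å (bond order 0.22). The 165 steps of its class, computed alike, have a median of 35% for how far the two forming bonds have come at the saddle point, and eight of ten lie between 28% and 42%; here it is 28% on the mean: this step lies at the lower edge of that span, within a point of its end. Of these steps the half with a reaction energy of -29.0 kcal/mol or under has its saddle points at a median of 30%, the other half at 39%: in this class the bonds have come less far at the saddle points of the more downhill steps; this step is of the more downhill half. Beside two other classes computed alike, from the most downhill on, each with its median reaction energy and the median of how far the bonds have come at its saddle points: an intramolecular Diels-Alder reaction, 166 steps: -36.3 kcal/mol, 35%; this step's class, 165 steps: -29.0 kcal/mol, 35%; a Cope rearrangement, 509 steps: -2.0 kcal/mol, 49%. Over the steps of this step's class the bond in C1-C3's place is the further along at the saddle point in 63 of every 100, the one in O9-C7's place in 0; in 37 the two are level or no call can be made; for this step no call can be made. In this step's class the bonds have come within 7 points of the class's median in eight of ten or more of the steps: so much to allow for on a next step of the class; less far the more downhill that next step is.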